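`FC(F)(F)OC[C:8]#[CH:4].C[S:5][OH:2]`

Two bonds have to be made here, C8-H2 and C4-S5, and one has to be broken, O2-H2, and you can find each of them in the reaction as drawn: `FC(F)(F)OC[C:8]#[CH:4].C[S:5][OH:2]>>C[S@@:5](/[CH:4]=[CH:8]/COC(F)(F)F)=[O:2]`. As drawn, from left to right, this step is a syn addition of a sulfenic acid to an alkyne over five centres, giving the vinyl sulfoxide. What are the two molecules? One is a terminal alkyne: C4 is the end carbon and carries a hydrogen of its own, and C8 is the inner carbon and carries a methylene group, whose oxygen bears a trifluoromethyl group. The other is a sulfenic acid: S5 bears a methyl group and O2, and O2 bears H2. Which alkyne carbon takes which partner? C8 receives H2 from O2, and C4 receives S5. Now look at what is new in the product. C4 bears S5 beside its own hydrogen, C8 bears the former H2 beside the methylene group, and C8-C4, a triple bond in the alkyne, is drawn as a double bond. S5 is drawn with a double bond to O2 and as a stereocentre, and you will find S5 and the methylene carbon trans across C8-C4. Geometries from B3LYP-D3(BJ)/def2-SVP; on them electronic energies in the gas phase, barriers from the separated molecules. Between M06-2X/def2-TZVP and ωB97M-V/def2-TZVP this step's barrier moves by -0.3 kcal/mol: from 11.3 kcal/mol to 11.0 kcal/mol. The moves of 338 steps computed alike in its class have the median -0.6 kcal/mol; eight of ten are found in the span from -1.1 kcal/mol to -0.3 kcal/mol: this step lies at the upper edge of that span. What carries over to a next step computed alike is the barrier at M06-2X/def2-TZVP plus the class's median, with an allowance of 0.5 kcal/mol, as an estimate of the barrier at ωB97M-V/def2-TZVP: of the steps counted, eight of ten or more bear that out. This step's own barriers, 11.3 kcal/mol at M06-2X/def2-TZVP and 11.0 kcal/mol at ωB97M-V/def2-TZVP, differ by 0.3 kcal/mol; once the median is added the distance is 0.3 kcal/mol (the sum: 10.7 kcal/mol): within the allowance. The 338 steps counted include this step.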